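Which bonds have to be made and broken in the step `CC(C)(c1ncco1)[C:8]#[CH:4].C[S:9][OH:2]>>CC(C)(c1ncco1)/[CH:8]=[CH:4]/[S@@:9](C)=[O:2]`, and how does that step stand in its class?

C8-H2 and C4-S9 have to be made, and O2-H2 has to be broken. The step drawn here, read from left to right, is a syn addition of a sulfenic acid to an alkyne over five centres, giving the vinyl sulfoxide.

The left side holds two molecules. The alkyne `[CH:4]#[C:8]C(C)(C)c1ncco1` has C8 and C4 as its triple-bonded carbons; C4 is the terminal one and bears a single hydrogen, and C8 bears a carbon that carries two methyl groups and a ring. The ring is a five-membered oxazole, bound through the carbon between its nitrogen and its oxygen. The partner `C[S:9][OH:2]` is methanesulfenic acid, with a methyl group and O2 on S9 and with H2 on O2. The right side holds one molecule, the vinyl sulfoxide `C[S@@:9](=[O:2])/[CH:4]=[CH:8]/C(C)(C)c1ncco1`. In it, C8-C4 is a double bond, and each of its carbons bears one hydrogen: the former H2 on C8, the original one on C4. C4 also bears S9, which is drawn trans to the carbon with the two methyl groups and the ring. S9 carries the methyl group, C4 and O2, drawn as a doubly bonded oxygen, and it is drawn with one defined configuration.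

Reaction energies are differences between the separate, relaxed molecules of the two sides; both levels are run on one set of geometries, from B3LYP-D3(BJ)/def2-SVP; electronic energies in the gas phase are used throughout. The reaction energy of this step is -27.6 kcal/mol at B3LYP-D3(BJ)/def2-SVP, -34.1 kcal/mol at B3LYP-D3(BJ)/def2-TZVP, a shift of -6.5 kcal/mol. Over 289 counted steps of this class, the shift has its median at -5.9 kcal/mol; -6.6 kcal/mol to -4.5 kcal/mol holds eight of ten; this step is among those counted and lies inside that span. As to a further step of the class, the reaction energy at B3LYP-D3(BJ)/def2-TZVP is estimated as the one at B3LYP-D3(BJ)/def2-SVP less 5.9 kcal/mol, give or take 1.4 kcal/mol (how far that span reaches from its median); such a margin covers the move from one level to the other and says nothing of the error left at the second. On this step: -27.6 kcal/mol less 5.9 kcal/mol gives -33.5 kcal/mol, where B3LYP-D3(BJ)/def2-TZVP gives -34.1 kcal/mol, 0.6 kcal/mol away, inside the margin.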